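`C[C:6](C)=[CH:2][CH2:4][O:9][S@:7](=O)c1ccncc1>>C[C:6](C)([CH:2]=[CH2:4])[S:7](=O)(c1ccncc1)=[O:9]`

`C[C:6](C)=[CH:2][CH2:4][O:9][S@:7](=O)C1CC1>>C[C:6](C)([CH:2]=[CH2:4])[S:7](=O)(C1CC1)=[O:9]`

As drawn, from left to right, either reaction is a [2,3] rearrangement of an allyl sulfinate to an allyl sulfone.

What stays the same in the 4-pyridyl member and the cyclopropyl member is the whole reacting frame. Each reactant carries a three-carbon allyl chain: C4 is a methylene carbon bonded to O9, C2 is a carbon bearing one hydrogen, and C6 carries two methyl groups and is joined to C2 by a double bond. O9 links this chain to S7, which also bears one oxo oxygen and is a stereocentre as drawn. In both members the new C6-S7 bond forms and the C4-O9 bond breaks. In the same step C2-C4 rises to a double bond, C6-C2 drops to a single bond and O9-S7 rises to a double bond. The one group that is changed sits directly on S7, an atom that gains a bond: the 4-pyridyl member has there a ring of six atoms, with nitrogen opposite the carbon attached to sulfur, and the cyclopropyl member a ring of three carbons. Neither group takes part in a bond that forms or breaks. Each product is a sulfone in which S7 carries two oxo oxygens, the changed group and C6; C6 holds its two methyl groups and a vinyl group made of C2 and C4.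

A barrier means, for both members, the height above the reactant at its lowest located minimum; the geometries come from B3LYP-D3(BJ)/def2-SVP for both kinds of energy, the harmonic frequencies from the same level; which barrier is the lower is said only for gaps over 1.0 kcal/mol; every barrier below is computed at B3LYP-D3(BJ)/def2-SVP in the gas phase; the free energies are for 298.15 K, each molecule taken as an ideal gas at 1 atm.

The barriers in electronic energy are 35.2 kcal/mol for the 4-pyridyl member and 32.1 kcal/mol for the cyclopropyl member, a gap of 3.1 kcal/mol with the cyclopropyl member as the lower.

In free energy the calculation gives 33.1 kcal/mol for the 4-pyridyl member and 32.7 kcal/mol for the cyclopropyl member, a gap of 0.4 kcal/mol: too close to call.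

With the change of the kind of energy the 4-pyridyl member's barrier moves by -2.1 kcal/mol and the cyclopropyl member's by +0.6 kcal/mol; the gap between the two, counted as the cyclopropyl member's barrier less the 4-pyridyl member's, changes from -3.1 kcal/mol to -0.4 kcal/mol, by 2.7 kcal/mol.

Taking the counted pairs of the class together, 69 pairs of 54 reactions, 0.6 kcal/mol is the median size of a barrier's move and 0.7 kcal/mol that of a gap's; eight of ten gaps move by 1.3 kcal/mol or less; taken over the 43 pairs whose gap is called in electronic energy: the same order in free energy in 26, the other order in none, too close to call in 17; the class's count takes in this pair too.

Should a further pair of this class come up, the estimate of the gap in free energy is the gap in electronic energy, to within 1.3 kcal/mol in eight cases of ten; a barrier's own median move, 0.6 kcal/mol, does not exceed a gap's 0.7 kcal/mol; what is counted is what the change of the kind of energy does to a pair's gap, not the error of the harmonic treatment.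

For this pair the gap's move is 2.7 kcal/mol: beyond the 1.3 kcal/mol that covers eight cases of ten; and the order that is called in electronic energy cannot be called in free energy.

How often such an estimate holds was counted on some computed cases of the class; for further cases it may hold less often.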